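In the diazo compound `CN(C)C(=O)[CH:4]=[N+:8]=[N-:3]`, C4 carries one hydrogen and the dimethylamide group, attached through its carbonyl carbon, and C4 is bonded to the central nitrogen N8. N8 bears the formal positive charge and the terminal nitrogen N3 the formal negative charge. In the alkyne `CS[C:6]#[C:9]C`, the triple bond runs between C6 and C9: C6 carries the methylthio group through its sulfur atom, and C9 carries a methyl group. The step is drawn as `CN(C)C(=O)[CH:4]=[N+:8]=[N-:3].CS[C:6]#[C:9]C>>CS[C:6]1=[C:9](C)[C@H:4](C(=O)N(C)C)[N:8]=[N:3]1`. The step drawn here, read from left to right, is a 1,3-dipolar cycloaddition of a diazo compound to an alkyne.

Two bonds form in the drawing, C4-C9 and N3-C6. Each joins one end of the diazo unit to one end of the alkyne: C4 meets the carbon bearing the methyl group, and N3 meets the carbon bearing the methylthio group. C4-N8 drops to a single bond. C9-C6 is drawn triple on the left and double on the right, while N8-N3 is drawn double on both sides. The product as drawn contains a ring of five atoms, two of them nitrogen. In it, C4 is bonded to N8, C9, the carbonyl carbon and its hydrogen, and the dimethylamide group stays on C4.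

Here the level is B3LYP-D3(BJ)/def2-SVP in the gas phase, energies are told in electronic energy and a barrier is measured from the complex of the two partners, save where something else is named. Bond orders are Wiberg bond orders in the IAO basis.

The two pairs of atoms to follow along the path are C4 with C9 and N3 with C6. At 25% of the stretch of the path in which the bonds change, the electronic energy at B3LYP-D3(BJ)/def2-SVP in the gas phase is 21.3 kcal/mol above the complex of the two partners, with C4-C9 at 2.27 Å (bond order 0.24), N3-C6 at 2.43 Å (0.18).

Where does the transition state lie? The transition state lies at 32% of the stretch of the path in which the bonds change. Which distances and bond orders does that structure have at C4-C9 and N3-C6? At 32% of the stretch of the path in which the bonds change, the electronic energy at B3LYP-D3(BJ)/def2-SVP in the gas phase is 21.8 kcal/mol above the complex of the two partners, with C4-C9 at 2.18 Å (bond order 0.32), N3-C6 at 2.37 Å (0.24). How high is the climb? It comes out as a 21.8 kcal/mol barrier at B3LYP-D3(BJ)/def2-SVP in the gas phase, in electronic energy, above the complex of the two partners. Beside it stands a 23.4 kcal/mol barrier at ωB97M-V/def2-TZVP//B3LYP-D3(BJ)/def2-SVP in the gas phase, in electronic energy, above the complex of the two partners. How far do the two forming bonds stand in bond order at the transition state? At the transition state the two forming bonds stand, on average, at 27% of their change in bond order; under 40% counts as early and over 60% as late, so it is early; the per cent of the stretch measures something else, the place on the way. The path has a single stage.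

The pair to read again is C4-C9 and N3-C6, now on the far side of the transition state. At 96% of the stretch of the path in which the bonds change, the electronic energy at B3LYP-D3(BJ)/def2-SVP in the gas phase is 24.9 kcal/mol below the complex of the two partners, with C4-C9 at 1.53 Å (bond order 0.97), N3-C6 at 1.61 Å (0.95). The path goes on beyond the point at 96% of that stretch: the energy there is still 13.0 kcal/mol above the minimum at the product end of the path. The step as a whole carries a -37.9 kcal/mol reaction energy at B3LYP-D3(BJ)/def2-SVP in the gas phase, in electronic energy, between the minima at the two ends of the path.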